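Exam question: for the step `COc1ccc(/[CH:7]=[CH:4]\[CH2:6][N:9]=[N+:5]=[N-:2])cc1>>COc1ccc([C@@H:7]([CH:4]=[CH2:6])[N:2]=[N+:5]=[N-:9])cc1`, which bonds change, what does the transition state look like, and how high is the barrier?

N2-C7 forms and N9-C6 breaks. C6-C4 rises to a double bond and C4-C7 drops to a single bond in the same step. As drawn, from left to right, this step is a [3,3]-sigmatropic shift of an allylic azide (Winstein rearrangement). C7 carries the benzene ring with its methoxy group, and C6 is a methylene end that holds the azide group through N9. The azide is drawn alike on both sides, with N5 in the middle, and N9 and N2 swap roles.

Three things are open. How long are the two reacting bonds at the saddle point? Does one of them change ahead of the other? What happens to the charge at the ends of the new bond?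

The reactant starts with an N9-C6 distance of 1.48 Å at the reactant end of the path, and the product ends with an N2-C7 distance of 1.50 Å at the product end of the path. Between them, the saddle point has a single imaginary frequency of 272i cm-1 and lengths of 2.19 Å for N2-C7 and 2.21 Å for N9-C6 at the transition state.

By bond order is meant the Wiberg bond order in the IAO basis, by charge the IAO charge, at B3LYP-D3(BJ)/def2-SVP. In the calculation, N9-C6 stands at 69% of its change in bond order at the transition state, whereas N2-C7 stands at 33% of its change in bond order. As for the sequence, along the path N9-C6 changes before N2-C7. On average the two forming and breaking bonds stand at 51% of their change in bond order at the transition state, and the transition state is central. The path has a single stage, with a synchronicity of 0.65 at the transition state.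

What of the bonds that link these reacting ends? The carbon chain has C6-C4 with a bond order of 1.53 at the transition state and C4-C7 with a bond order of 1.39. The azide chain has N5-N2 with a bond order of 1.90 and N9-N5 with a bond order of 1.93.

Now the charges at the ends of the new bond. The carbon end has a charge of -0.13 e on C7 at the reactant end of the path and a charge of -0.03 e on C7 at the transition state. The nitrogen end has a charge of -0.19 e on N2 at the reactant end of the path and a charge of -0.33 e on N2 at the transition state.

How high is the climb to this saddle point? Unless something else is named, an energy here is an electronic energy at ωB97M-V/def2-TZVP on geometries from B3LYP-D3(BJ)/def2-SVP in the gas phase, and a barrier is counted from the reactant at its lowest located minimum. The calculation gives a 28.2 kcal/mol barrier in electronic energy above the reactant at its lowest located minimum at ωB97M-V/def2-TZVP//B3LYP-D3(BJ)/def2-SVP in the gas phase. Where does the step end? It closes with a reaction energy of 0.4 kcal/mol in electronic energy between the separate, relaxed molecules of the two sides at ωB97M-V/def2-TZVP//B3LYP-D3(BJ)/def2-SVP in the gas phase.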